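Start with what you can read off the drawing: `C[C@@H:9]([C:8](c1ncco1)=[O:2])[Si:6](C)(C)C>>C/[CH:9]=[C:8](\c1ncco1)[O:2][Si:6](C)(C)C`. What sits on the reacting atoms? C9 carries a methyl group, a hydrogen and the trimethylsilyl group, whose silicon is Si6. Next to it stands C8, the carbonyl carbon, double-bonded to O2 and joined to an oxazole. That oxazole is a five-membered ring with one nitrogen and one oxygen.

As drawn, from left to right, this step is a 1,3-shift of a silyl group from carbon to oxygen.

Which bonds must change? Si6-O2 forms and Si6-C9 breaks. C9-C8 rises to a double bond, and C8-O2 drops to a single bond.

What would you expect from the structures alone? The forecaster reasoned that a silicon-oxygen bond would be much stronger than a silicon-carbon bond. It expected that gain to outweigh the cost of trading the carbonyl for a carbon-carbon double bond. The oxazole should conjugate with the new double bond, and the methyl on C9 should add slight stabilisation. Conjugation of the ketone with the same ring should temper the gain. The forecaster concluded that the product would lie comfortably below the reactant.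

And the barrier? The forecaster pictured a tight cyclic arrangement with silicon briefly attached to both C9 and O2. It reasoned that the silicon-carbon bond would have to stretch substantially before the oxygen could bind. Silicon should tolerate the extra contact reasonably well, but the ring should still be tight. The oxazole should help C9 leave as a carbanion-like centre, and the carbonyl oxygen should attack silicon readily.

Now fix what you are counting: unless something else is named, an energy here is an electronic energy at ωB97M-V/def2-TZVP on geometries from B3LYP-D3(BJ)/def2-SVP in the gas phase, and a barrier is counted from the reactant at its lowest located minimum. The calculation finds a 31.6 kcal/mol barrier in electronic energy above the reactant at its lowest located minimum at ωB97M-V/def2-TZVP//B3LYP-D3(BJ)/def2-SVP in the gas phase. On the height of this climb, the blind forecast of 34.0 kcal/mol for the barrier in electronic energy above the reactant at its lowest located minimum at ωB97M-V/def2-TZVP//B3LYP-D3(BJ)/def2-SVP in the gas phase came out 2.4 kcal/mol too high.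

How does the climb look at the other levels? With the saddle point and the minima on both sides kept as optimised at B3LYP-D3(BJ)/def2-SVP, the barrier in electronic energy above the reactant at its lowest located minimum in the gas phase comes to 34.3 kcal/mol at B3LYP-D3(BJ)/def2-SVP, 33.9 kcal/mol at B3LYP-D3(BJ)/6-31G(d), 32.2 kcal/mol at M06-2X/def2-TZVP, 33.0 kcal/mol at PBE0-D3(BJ)/def2-SVP and 31.6 kcal/mol at ωB97M-V/def2-TZVP. Each of these also has its shift against the level of the geometries. First, set against B3LYP-D3(BJ)/def2-SVP, B3LYP-D3(BJ)/6-31G(d)//B3LYP-D3(BJ)/def2-SVP moves the barrier, counted from the reactant at its lowest located minimum, by 0.4 kcal/mol, which counts as about the same, both in electronic energy in the gas phase. Next, set against B3LYP-D3(BJ)/def2-SVP, PBE0-D3(BJ)/def2-SVP//B3LYP-D3(BJ)/def2-SVP lowers the barrier, counted from the reactant at its lowest located minimum, by 1.3 kcal/mol, both in electronic energy in the gas phase. Then, set against B3LYP-D3(BJ)/def2-SVP, M06-2X/def2-TZVP//B3LYP-D3(BJ)/def2-SVP lowers the barrier, counted from the reactant at its lowest located minimum, by 2.1 kcal/mol, both in electronic energy in the gas phase.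

Where does the step lead? The path ends with a -14.0 kcal/mol reaction energy in electronic energy between the minima at the two ends of the path at ωB97M-V/def2-TZVP//B3LYP-D3(BJ)/def2-SVP in the gas phase. It also shows a -12.7 kcal/mol reaction energy in electronic energy between the minima at the two ends of the path at B3LYP-D3(BJ)/def2-SVP in the gas phase. The step yields a -10.9 kcal/mol reaction energy in electronic energy between the separate, relaxed molecules of the two sides at ωB97M-V/def2-TZVP//B3LYP-D3(BJ)/def2-SVP in the gas phase. The blind forecast of -19.0 kcal/mol for the reaction energy in electronic energy between the separate, relaxed molecules of the two sides at ωB97M-V/def2-TZVP//B3LYP-D3(BJ)/def2-SVP in the gas phase came out 8.1 kcal/mol too low.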